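`F[C:3]F.C[C:4](Cl)=[CH2:7]>>C[C@@:4]1(Cl)[C:3](F)(F)[CH2:7]1`

`F[C:3]F.CC[C:4](C)=[CH2:7]>>CC[C@@:4]1(C)[C:3](F)(F)[CH2:7]1`

One class holds both reactions shown: taken from left to right as drawn, either one is an addition of a singlet carbene to an alkene (cyclopropanation).

The chloro member carries a chlorine on C4 where the ethyl member carries an ethyl group, and that is the one change between the two reactions. On the left-hand side of each stand two separate molecules: the carbene, whose C3 bears two fluorines, and an alkene with a double bond between C4 and C7. C7 is a methylene end, and C4 also bears a methyl group. On the right-hand side stands one molecule, with a three-membered ring of C3, C4 and C7. Its new bonds are C3-C7 and C3-C4. C7-C4 drops to a single bond, and no bond is gone outright. The changed group sits directly on C4, one of the atoms whose bonds change: on an alkene carbon on the left-hand side, on a ring carbon on the right-hand side.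

For both members the reaction energy is taken between the separate, relaxed molecules of the two sides, right-hand side less left-hand side; the four numbers rest on the structures optimised at B3LYP-D3(BJ)/def2-SVP; the four reaction energies are electronic energies, computed for the gas phase; reaction energies are ranked with their signs, the more negative being the lower, and not ranked at 1.0 kcal/mol or less apart.

For the reaction energy at B3LYP-D3(BJ)/def2-SVP the calculation returns -51.1 kcal/mol for the chloro member and -56.0 kcal/mol for the ethyl member; the ethyl member's reaction energy is the lower of the two, by 4.9 kcal/mol.

The chloro member has a reaction energy of -46.0 kcal/mol at ωB97M-V/def2-TZVP, the ethyl member one of -50.5 kcal/mol, so that the ethyl member lies 4.5 kcal/mol lower.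

On paper, the ethyl member's reaction forwards and the chloro member's backwards add up to an exchange, whose energy is the ethyl member's reaction energy less the chloro member's.

From B3LYP-D3(BJ)/def2-SVP to ωB97M-V/def2-TZVP, +5.1 kcal/mol is the shift of the chloro member's reaction energy and +5.5 kcal/mol that of the ethyl member's; that takes the difference from -4.9 kcal/mol to -4.5 kcal/mol: a change of 0.4 kcal/mol.

In this class, where 106 pairs of 78 reactions are counted, a pair's difference changes by a median of 0.4 kcal/mol, against 5.1 kcal/mol for a reaction energy alone, both as sizes; in eight pairs out of ten the change is 0.7 kcal/mol or less; 65 pairs can be ranked at B3LYP-D3(BJ)/def2-SVP, and at ωB97M-V/def2-TZVP the ranking is unchanged in 54, reversed in none and lost, as too close, in 11; that count includes this pair.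

If the pair is a new one of this class, take the difference as it stands at B3LYP-D3(BJ)/def2-SVP and use that value at ωB97M-V/def2-TZVP: eight pairs out of ten stay within 0.7 kcal/mol; in 54 of the 65 ranked pairs the lower member stays the same; for a single reaction energy the median shift is 5.1 kcal/mol, two times the difference's 0.4 kcal/mol or more; agreement between the two settings is counted; the accuracy of either level is a separate matter.

The rule, applied to this pair, misses by 0.4 kcal/mol, within the 0.7 kcal/mol allowed; at B3LYP-D3(BJ)/def2-SVP as at ωB97M-V/def2-TZVP, the lower reaction energy belongs to the ethyl member.

How often such an estimate holds was counted on some computed cases of the class; for further cases it may hold less often.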